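`C/[CH:6]=[CH:4]/[CH:1]=[CH2:3].C[C:9]#[C:8]C#N>>C[C@@H:6]1[CH:4]=[CH:1][CH2:3][C:8](C#N)=[C:9]1C`

`c1csc(/[CH:6]=[CH:4]/[CH:1]=[CH2:3])c1.C[C:9]#[C:8]C#N>>C[C:9]1=[C:8](C#N)[CH2:3][CH:1]=[CH:4][C@@H:6]1c1cccs1`

Each of the two reactions drawn here, read from left to right, is a Diels-Alder reaction with an alkyne as the dienophile.

The methyl member and the 2-thienyl member share their alkyne: its triple bond, C8-C9, carries a cyano group on C8 and a methyl group on C9. They also share the four-carbon diene chain C3, C1, C4, C6, with double bonds at C3-C1 and C4-C6, joined through C1-C4, and with C3 as a bare methylene end. In both reactions two new bonds form, C3-C8 and C6-C9, and no bond breaks outright. In the same step, C3-C1 and C4-C6 drop to single bonds, C1-C4 rises to a double bond, and C8-C9 goes from triple to double. The one group that differs stands on C6. In the methyl member it is a methyl group; in the 2-thienyl member it is a five-membered sulfur ring, joined through the ring carbon next to sulfur. Either way, the group sits directly on C6, one of the two diene atoms that take a new bond. Each product is a ring of six carbons with double bonds at C1-C4 and C8-C9, a methylene at C3, the cyano group on C8, the methyl group on C9, and the varied group on C6, which also keeps a hydrogen.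

Both media use one set of geometries, optimised in the gas phase; for either member a barrier is the height above the separated molecules; the kind of energy and the level stay the same throughout: electronic energy, at B3LYP-D3(BJ)/def2-SVP; two barriers that lie 1.0 kcal/mol or less apart count as too close to call.

The methyl member comes to a barrier of 18.7 kcal/mol in the gas phase, the 2-thienyl member to one of 16.6 kcal/mol: the 2-thienyl member has the lower barrier, by 2.1 kcal/mol.

In a conductor-like polarizable continuum model of acetonitrile the calculation gives 18.4 kcal/mol for the methyl member and 17.2 kcal/mol for the 2-thienyl member: the 2-thienyl member has the lower barrier, by 1.2 kcal/mol.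

From the gas phase to the conductor-like model of acetonitrile the methyl member's barrier moves by -0.3 kcal/mol and the 2-thienyl member's by +0.6 kcal/mol; the 2-thienyl member's barrier less the methyl member's makes a gap of -2.1 kcal/mol before the change and of -1.2 kcal/mol after, a move of 0.9 kcal/mol.

Among 195 counted pairs that 214 reactions of the class form, a gap moves by 0.5 kcal/mol in the median where a barrier moves by 0.7 kcal/mol (sizes alone), and by 0.9 kcal/mol or less in eight pairs of ten; taken over the 122 pairs whose gap is called in the gas phase: the same order in the conductor-like model of acetonitrile in 108, the other order in none, too close to call in 14; this pair is among those counted.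

For a further pair of this class, the gap in the conductor-like model of acetonitrile is usually found within 0.9 kcal/mol of the gap in the gas phase; a barrier by itself moves by 0.7 kcal/mol in the median, more than a gap (0.5 kcal/mol) but less than twice as far; none of these numbers says how accurate the continuum model is.

Worked on this pair: a move of 0.9 kcal/mol, within the allowance of 0.9 kcal/mol; the 2-thienyl member has the lower barrier in the gas phase and in the conductor-like model of acetonitrile alike: the order holds.

How often such an estimate holds was counted on some computed cases of the class; for further cases it may hold less often.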